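Notes to self on what "the barrier" means for one hydrogen shift. Start from the drawing of `Br[C:9](=[CH2:8])/[CH:2]=[CH:1]\[CH3:3]`. The bromine sits on C9, which also carries the terminal methylene C8 by a double bond. C9 is joined to C2, C2 is double-bonded to C1, and C1 bears the methyl carbon C3 with H3 on it. In the product `Br/[C:9]([CH3:8])=[CH:2]/[CH:1]=[CH2:3]` the hydrogen H3 has moved from one end of the chain to the other. H3-C3 breaks and H3-C8 forms. Along the carbon chain, C3-C1 rises to a double bond and C1-C2 drops to a single bond. C2-C9 rises to a double bond and C9-C8 drops to a single bond. One molecule in, one molecule out, with bromine staying on C9 throughout.

Open questions: how high is the saddle point, and how does the quoted height depend on the kind of energy and on the starting point of the count?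

Convention before any value: barriers are counted from the reactant at its lowest located minimum; unless something else is named they are given in electronic energy, in the gas phase, at ωB97M-V/def2-TZVP//B3LYP-D3(BJ)/def2-SVP. On that footing the calculation finds a barrier of 37.2 kcal/mol in electronic energy above the reactant at its lowest located minimum at ωB97M-V/def2-TZVP//B3LYP-D3(BJ)/def2-SVP in the gas phase.

Now the kinds of energy. With the vibrational ground level included, going from electronic energy to electronic energy with zero-point energy at B3LYP-D3(BJ)/def2-SVP in the gas phase lowers the barrier, counted from the reactant at its lowest located minimum, by 2.5 kcal/mol. For the thermal step, going from electronic energy to enthalpy at B3LYP-D3(BJ)/def2-SVP in the gas phase lowers the barrier, counted from the reactant at its lowest located minimum, by 3.2 kcal/mol. With the low modes handled after Grimme, the result is a barrier of 35.5 kcal/mol in free energy (low modes after Grimme, 1 atm) above the reactant at its lowest located minimum at ωB97M-V/def2-TZVP//B3LYP-D3(BJ)/def2-SVP in the gas phase. What about the standard state? The standard state of a free energy for dissolved species is a fixed reference concentration for every species, in place of a fixed reference pressure. Referred to that concentration, the computed value is a barrier of 35.8 kcal/mol in free energy (harmonic, 1 M) above the reactant at its lowest located minimum at ωB97M-V/def2-TZVP//B3LYP-D3(BJ)/def2-SVP in the gas phase.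

Then the starting point. Following the path back from the saddle point to its own reactant end yields a barrier of 37.2 kcal/mol in electronic energy above the minimum at the reactant end of the path at ωB97M-V/def2-TZVP//B3LYP-D3(BJ)/def2-SVP in the gas phase.

The value I want to quote by default goes here at the end: the step has a barrier of 35.8 kcal/mol in free energy (harmonic, 1 atm) above the reactant at its lowest located minimum at ωB97M-V/def2-TZVP//B3LYP-D3(BJ)/def2-SVP in the gas phase.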